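Let us put the step on the board and read it slowly: `C[C:8](=[CH2:5])[C:7](F)=[CH2:4].C1COC([CH:2]=[O:6])O1>>C[C:8]1=[C:7](F)[CH2:4][C@H:2](C2OCCO2)[O:6][CH2:5]1`.

Two bonds have to be made. C4-C2 forms, and C5-O6 forms. C2 is the aldehyde carbon, with the dioxolane ring on it, and O6 is its oxygen. C4 and C5 are the two methylene ends of the other partner; C7 carries the fluorine and C8 carries the methyl group. No pair of atoms comes apart here; what gives way are double bonds. C4-C7 drops to a single bond, C8-C5 drops to a single bond, and C2-O6 drops to a single bond. Meanwhile C7-C8 rises to a double bond.

The step drawn here, read from left to right, is a hetero-Diels-Alder reaction of a diene with a heterodienophile.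

At the saddle point the reacting atoms form a ring of six atoms, and the shape is endo. We found that saddle point, and the minima on both sides, by optimising at B3LYP-D3(BJ)/def2-SVP. Every other level we discuss is a single point on those geometries.

So we have two questions for the board. What happens to the barrier when we evaluate these geometries at another level? And how high is the barrier at each level we have? Here the level is B3LYP-D3(BJ)/def2-SVP in the gas phase, energies are told in electronic energy and a barrier is measured from the separated molecules, save where something else is named.

Let us take the shifts in turn, beginning with PBE0-D3(BJ)/def2-TZVP. In electronic energy in the gas phase, the change from B3LYP-D3(BJ)/def2-SVP to PBE0-D3(BJ)/def2-TZVP//B3LYP-D3(BJ)/def2-SVP raises the barrier, counted from the separated molecules, by 2.7 kcal/mol. Now we write up ωB97M-V/def2-TZVP. In electronic energy in the gas phase, the change from B3LYP-D3(BJ)/def2-SVP to ωB97M-V/def2-TZVP//B3LYP-D3(BJ)/def2-SVP raises the barrier, counted from the separated molecules, by 6.9 kcal/mol.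

With both shifts on the board, we turn to the barriers themselves, each with its level beside it. With the saddle point and the minima on both sides kept as optimised at B3LYP-D3(BJ)/def2-SVP, the barrier in electronic energy above the separated molecules in the gas phase comes to 11.1 kcal/mol at B3LYP-D3(BJ)/def2-SVP, 13.8 kcal/mol at PBE0-D3(BJ)/def2-TZVP and 18.0 kcal/mol at ωB97M-V/def2-TZVP.

That leaves the two ends of the step, the separate reactants and the ring product. How much energy lies between them at each of these levels? The calculation returns a -33.8 kcal/mol reaction energy between the separate, relaxed molecules of the two sides, in electronic energy at B3LYP-D3(BJ)/def2-SVP in the gas phase. Next on the board we write a -36.0 kcal/mol reaction energy between the separate, relaxed molecules of the two sides, in electronic energy at PBE0-D3(BJ)/def2-TZVP//B3LYP-D3(BJ)/def2-SVP in the gas phase. Our final entry is a -32.9 kcal/mol reaction energy between the separate, relaxed molecules of the two sides, in electronic energy at ωB97M-V/def2-TZVP//B3LYP-D3(BJ)/def2-SVP in the gas phase.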